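`C[N+:9]([C-:4](c1ccccc1F)[CH:7]=[CH2:1])=[CH2:3]>>C[N:9]1[C:4](c2ccccc2F)=[CH:7][CH2:1][CH2:3]1`

`C[N+:9]([C-:4](c1ccncc1)[CH:7]=[CH2:1])=[CH2:3]>>C[N:9]1[C:4](c2ccncc2)=[CH:7][CH2:1][CH2:3]1`

Each of the two reactions drawn here, read from left to right, is a 1,5-electrocyclisation of a C-vinyl azomethine ylide.

What stays the same in both reactions is a chain of five atoms: C3, N9, C4, C7 and C1. N9 carries a methyl group and a formal positive charge, and a double bond ties it to the methylene carbon C3. C4, singly bonded to N9, carries the formal negative charge. C7 and C1 make up the vinyl group on C4, with C1 as its methylene end. In each reaction C3-C1 forms, linking the two ends of the chain, so a ring closes. No bond breaks as drawn. N9-C3 drops to a single bond, C7-C1 drops to a single bond, and C4-C7 rises to a double bond. The one group that changes stands on C4: the 2-fluorophenyl member has a benzene ring with fluorine on the carbon next to the point of attachment, and the 4-pyridyl member has a pyridine ring joined through the carbon opposite its nitrogen. C4 is the middle atom of the chain, two bonds from C3 and two bonds from C1, so the group stands on an atom whose bond to C7 changes and which takes no part in the new bond. Each product is a neutral five-membered ring of N9, C3, C1, C7 and C4, with the methyl group on N9 and the aryl group on C4.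

The numbers compared are barriers at B3LYP-D3(BJ)/def2-SVP in the gas phase; which barrier is the lower is said only for gaps over 1.0 kcal/mol; the geometries come from B3LYP-D3(BJ)/def2-SVP for both kinds of energy, the harmonic frequencies from the same level; both members' barriers are counted from the reactant at its lowest located minimum; for the free energies every molecule counts as an ideal gas at 1 atm and 298.15 K.

In electronic energy the calculation gives 12.0 kcal/mol for the 2-fluorophenyl member and 10.8 kcal/mol for the 4-pyridyl member; the 4-pyridyl member's is the lower by 1.2 kcal/mol.

In free energy the barrier is 11.7 kcal/mol for the 2-fluorophenyl member and 10.7 kcal/mol for the 4-pyridyl member; the gap, 1.0 kcal/mol, is too close to call.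

Between electronic energy and free energy the two barriers move by -0.3 kcal/mol (the 2-fluorophenyl member) and -0.1 kcal/mol (the 4-pyridyl member): the gap (the 4-pyridyl member's barrier less the 2-fluorophenyl member's) goes from -1.2 kcal/mol to -1.0 kcal/mol and so moves by 0.2 kcal/mol.

For the 123 pairs counted in this class, which 79 reactions make up, 0.3 kcal/mol is the median size of a barrier's move and 0.3 kcal/mol that of a gap's; eight of ten gaps move by 0.6 kcal/mol or less; where the gap is called in electronic energy, in 61 pairs, the order holds in free energy in 58, turns in none and is too close to call in 3; the count holds this pair too.

With a further pair of the class in view, the estimate of the gap in free energy is the gap in electronic energy, to within 0.6 kcal/mol in eight cases of ten; the barriers themselves move no further in this class: 0.3 kcal/mol in the median against 0.3 kcal/mol; none of these numbers says how accurate the harmonic treatment is.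

This pair's gap moves by 0.2 kcal/mol, within the 0.6 kcal/mol that eight of ten keep; the pair's order, called in electronic energy, comes too close to call in free energy.

How often such an estimate holds was counted on some computed cases of the class; for further cases it may hold less often.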